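`C[N:5]=[N+:3]=[N-:4].c1cc([C:1]#[CH:2])ccn1`

A methyl group sits on N5 of the azide and a pyridine ring on C1 of the alkyne, while C2 carries a hydrogen: `C[N:5]=[N+:3]=[N-:4].c1cc([C:1]#[CH:2])ccn1>>C[n:5]1[n:3][n:4][c:1](-c2ccncc2)[cH:2]1`. The step drawn here, read from left to right, is a 1,3-dipolar cycloaddition of an azide to an alkyne. The left side holds methyl azide, with a chain of three nitrogens, N5, N3 and N4, that bears a formal positive charge on N3 and a formal negative charge on N4, and an ethynylpyridine, whose alkyne is joined through C1 to the ring carbon para to the pyridine nitrogen. The right side holds one molecule, a triazole, whose five-membered ring contains three adjacent nitrogens and two carbons and bears no formal charge. Two new bonds stand on the product side, N5-C2 and N4-C1. This pairing joins the hydrogen-bearing carbon C2 to the methyl-bearing nitrogen N5, and the pyridine-bearing carbon C1 to the unsubstituted end N4. No bond between labelled atoms is gone from the drawing. In a Kekulé form of the product, N5-N3 drops to a single bond, and C2-C1, a triple bond in the alkyne, stands as a ring double bond. Electronic energies in the gas phase are used throughout; the geometries come from B3LYP-D3(BJ)/def2-SVP and stay the same at both levels; reaction energies are differences between the separate, relaxed molecules of the two sides. The reaction energy of this step is -76.8 kcal/mol at B3LYP-D3(BJ)/def2-SVP, -68.7 kcal/mol at B3LYP-D3(BJ)/def2-TZVP; the shift is +8.1 kcal/mol. Over 427 counted steps of this class, shifts run from +7.1 kcal/mol to +9.3 kcal/mol in eight cases of ten, with a median of +8.2 kcal/mol; this step, one of those counted, lies inside that span. With a further step of this class in hand, the class's rule gives that step's reaction energy at B3LYP-D3(BJ)/def2-TZVP as the one at B3LYP-D3(BJ)/def2-SVP plus 8.2 kcal/mol, allowing 1.1 kcal/mol, as far as that span reaches from the median; the margin is on the shift between the two levels alone, not on how accurate either level is. On this step: -76.8 kcal/mol plus 8.2 kcal/mol gives -68.6 kcal/mol, where B3LYP-D3(BJ)/def2-TZVP gives -68.7 kcal/mol; the two values lie 0.1 kcal/mol apart, inside the margin.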